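`O=C[C@]1(Br)C[C@H:9]2[CH:7]=[CH:5][C@@H:3]1[C:1](=O)[O:8]2`

C3 carries C1 of the two-atom bridge and stands next to the quaternary carbon that bears the bromine and the aldehyde group. C9 carries the bridging oxygen O8 and stands next to a methylene group. C1 holds a carbonyl oxygen as well as O8, and the double bond C5-C7 links C3 and C9 across the ring. Drawn with its labels, the step is `O=C[C@]1(Br)C[C@H:9]2[CH:7]=[CH:5][C@@H:3]1[C:1](=O)[O:8]2>>O=[C:1]=[O:8].O=C[C@]1(Br)C[CH:9]=[CH:7][CH:5]=[CH:3]1`. As drawn, from left to right, this step is a retro-Diels-Alder loss of carbon dioxide from the bicyclic adduct of a 2-pyrone and an alkene.

Two bonds break, C3-C1 and C9-O8, and C1 leaves with O8 and its carbonyl oxygen as carbon dioxide. O8-C1 rises to a double bond, as do C3-C5 and C7-C9, and C5-C7 drops to a single bond. In what comes, by bond order is meant the Wiberg bond order in the IAO basis, by charge the IAO charge.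

What could be foreseen from the structures alone? The forecaster expected a single stage with no intermediate. The forecaster reasoned that C9-O8 would be the weaker bond, and it expected the carbonyl oxygen on C1 to assist the cleavage. The forecaster expected C3-C1 to have no such help, and it thought the quaternary carbon beside C3 would stiffen that side. It concluded that C9-O8 should change before C3-C1. The forecaster reasoned that a stable carbon dioxide and a conjugated diene would make the fragmentation favourable, and it concluded that the transition state should be central. The forecaster reasoned that two bonds would have to lengthen at once, and it judged the height of the barrier on that ground.

Now the path itself. The level is B3LYP-D3(BJ)/def2-SVP in the gas phase, the energies are given in electronic energy and a barrier is counted from the minimum at the reactant end of the path, unless something else is named. The two bonds to watch are C3-C1 and C9-O8: the point at 2% of the stretch of the path in which the bonds change has an electronic energy at B3LYP-D3(BJ)/def2-SVP in the gas phase of 6.0 kcal/mol above the minimum at the reactant end of the path, with 1.55 Å for C3-C1 (bond order 0.90), 1.61 Å for C9-O8 (0.82).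

Where does the transition state lie? 51% of the stretch of the path in which the bonds change lies before the transition state. The blind forecast that the transition state would be central holds: the two breaking bonds have made 53% of their change in bond order at the transition state, on average: by that measure (under 40% early, over 60% late) it is central; where it lies on the way, in per cent of the stretch, is another measure.

Which of C3-C1 and C9-O8 changes sooner? The blind forecast that C9-O8 would change before C3-C1 along the path holds: along the path C9-O8 changes before C3-C1. C9-O8 has made half of its change by 39% of the stretch of the path in which the bonds change, and C3-C1 has made half of its change by 58% of that stretch.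

How many stages does the path have? The blind forecast that the path would run in one stage holds: the path runs in one stage.

How high is the climb? The climb comes out as a 37.1 kcal/mol barrier above the minimum at the reactant end of the path, in electronic energy at ωB97M-V/def2-TZVP//B3LYP-D3(BJ)/def2-SVP in the gas phase. Beside it stands a 30.0 kcal/mol barrier above the minimum at the reactant end of the path, in electronic energy at B3LYP-D3(BJ)/def2-SVP in the gas phase. The blind forecast of 30.0 kcal/mol for the barrier in electronic energy above the minimum at the reactant end of the path at B3LYP-D3(BJ)/def2-SVP in the gas phase was exactly right, which counts as a hit.

Back to the two bonds C3-C1 and C9-O8: the point at 76% of the stretch of the path in which the bonds change has an electronic energy at B3LYP-D3(BJ)/def2-SVP in the gas phase of 21.1 kcal/mol above the minimum at the reactant end of the path, with 2.10 Å for C3-C1 (bond order 0.24), 2.35 Å for C9-O8 (0.07). From the point at 76% of that stretch the energy has 34.8 kcal/mol yet to fall to the minimum at the product end of the path. The calculation gives a reaction energy that comes to -13.7 kcal/mol between the minima at the two ends of the path, in electronic energy at B3LYP-D3(BJ)/def2-SVP in the gas phase.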